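`C[C:9]1(C)[O:4][CH2:5]1`

Two bonds have to break in this step, C5-H5 and C9-C5, and one new bond has to be made, C9-H5. The starting material `C[C:9]1(C)[O:4][CH2:5]1` is a three-membered cyclic ether in which O4 bridges C9 and C5. C9 carries two methyl groups, and C5 carries H5 and one further hydrogen. In the product `C[CH:9](C)[O+:4]=[CH-:5]` the ring is open. The former H5 now stands on C9, which keeps its two methyl groups and its link to O4. C5 is left with a single hydrogen and with O4 as its only heavy neighbour. The drawing places a positive formal charge on O4 and a negative one on C5, and C5-O4 rises to a double bond. At the saddle point, three of the four named atoms form a ring, and a bond that changes lies outside that ring.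

A hydrogen is thus handed from one ring carbon to the other while the carbon-carbon bond between them is given up. How high is the barrier for such a step, and how does the number depend on the level chosen to evaluate it? The saddle point and the minima on both sides were optimised at B3LYP-D3(BJ)/def2-SVP, and every other level enters as a single point on those structures. As a convention for what comes next, energies are given in electronic energy at B3LYP-D3(BJ)/def2-SVP in the gas phase, unless something else is named, and a barrier is counted from the minimum at the reactant end of the path.

For the climb from the cyclic ether to the saddle point, the barrier in electronic energy above the minimum at the reactant end of the path in the gas phase, always with the saddle point and the minima on both sides as optimised at B3LYP-D3(BJ)/def2-SVP, comes to 80.6 kcal/mol at B3LYP-D3(BJ)/def2-SVP, 81.0 kcal/mol at B3LYP/def2-SVP, 79.9 kcal/mol at M06-2X/def2-TZVP and 78.2 kcal/mol at ωB97M-V/def2-TZVP.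

The other quantity of interest is the energy of the open product against the ring. With the geometry's own level the calculation finds a 46.8 kcal/mol reaction energy in electronic energy between the minima at the two ends of the path at B3LYP-D3(BJ)/def2-SVP in the gas phase. Leaving the dispersion term out of the level's name yields a 46.8 kcal/mol reaction energy in electronic energy between the minima at the two ends of the path at B3LYP/def2-SVP//B3LYP-D3(BJ)/def2-SVP in the gas phase. The next level in the series returns a 49.9 kcal/mol reaction energy in electronic energy between the minima at the two ends of the path at M06-2X/def2-TZVP//B3LYP-D3(BJ)/def2-SVP in the gas phase. The fourth level has a 47.1 kcal/mol reaction energy in electronic energy between the minima at the two ends of the path at ωB97M-V/def2-TZVP//B3LYP-D3(BJ)/def2-SVP in the gas phase.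

What remains is the shift of the barrier against the geometry's own level, taken in the same order of levels. Going from B3LYP-D3(BJ)/def2-SVP to B3LYP/def2-SVP//B3LYP-D3(BJ)/def2-SVP, in electronic energy in the gas phase, moves the barrier, counted from the minimum at the reactant end of the path, by 0.4 kcal/mol, which counts as about the same. For the second comparison, going from B3LYP-D3(BJ)/def2-SVP to M06-2X/def2-TZVP//B3LYP-D3(BJ)/def2-SVP, in electronic energy in the gas phase, moves the barrier, counted from the minimum at the reactant end of the path, by 0.6 kcal/mol, which counts as about the same. For the third, going from B3LYP-D3(BJ)/def2-SVP to ωB97M-V/def2-TZVP//B3LYP-D3(BJ)/def2-SVP, in electronic energy in the gas phase, lowers the barrier, counted from the minimum at the reactant end of the path, by 2.3 kcal/mol.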